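`COC[C:7]1=[CH:4][CH:5]=[CH:3][CH2:6][S:9]1>>COC[C:7](/[CH:4]=[CH:5]\[CH:3]=[CH2:6])=[S:9]`

`COC(=O)[C:7]1=[CH:4][CH:5]=[CH:3][CH2:6][S:9]1>>COC(=O)[C:7](/[CH:4]=[CH:5]\[CH:3]=[CH2:6])=[S:9]`

The two reactions shown share their class: either one, taken from left to right as drawn, is a six-electron ring opening of a 2H-thiopyran, in which the bond from sulfur to the saturated ring carbon breaks, to an open-chain thiocarbonyl compound with a cis middle double bond.

One swap separates the two structures: the methoxymethyl member carries a methoxymethyl group on C7, the methoxycarbonyl member a methoxycarbonyl group on that same atom. With the methoxymethyl group, C7 is bonded to a methylene carbon that carries the ether oxygen; with the methoxycarbonyl group, C7 is bonded to a carbonyl carbon that carries the methoxy oxygen. Left-hand side, in both members: one molecule, a ring of six atoms, five carbons and one sulfur. The ring runs S9, C7, C4, C5, C3, C6 and back to S9, and C6 is the methylene carbon. Right-hand side, in both members: one open chain in the order S9, C7, C4, C5, C3, C6, with sulfur at one end and a methylene end at the other. The bond changes are shared. S9-C6 breaks, and that opens the ring. S9-C7 rises to a double bond, as do C5-C4 and C6-C3. C4-C7 drops to a single bond, as does C3-C5. Note for later: the changed group sits directly on C7 on both sides, and C7 is an atom whose bonds change. On the left-hand side C7 is a ring carbon next to S9; on the right-hand side it is the thiocarbonyl carbon.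

Reaction energies are ranked with their signs, the more negative being the lower, and not ranked at 1.0 kcal/mol or less apart; neither the level nor the medium changes: each number is a reaction energy at B3LYP-D3(BJ)/def2-SVP in the gas phase; a reaction energy is, for both members, the difference between the reactant and the product, each at its lowest located minimum, left-hand side subtracted from right-hand side; structures are not part of the comparison: reactants and products are those of B3LYP-D3(BJ)/def2-SVP, and so are the harmonic frequencies; in the free energies the temperature is 298.15 K and each molecule is an ideal gas at 1 atm.

The methoxymethyl member has a reaction energy of 13.9 kcal/mol in electronic energy, the methoxycarbonyl member one of 19.2 kcal/mol: the methoxymethyl member is lower in reaction energy by 5.3 kcal/mol.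

For the reaction energy in free energy the calculation returns 11.6 kcal/mol for the methoxymethyl member and 16.5 kcal/mol for the methoxycarbonyl member; the two differ by 4.9 kcal/mol, with the methoxymethyl member the lower.

The difference, the methoxycarbonyl member's reaction energy less the methoxymethyl member's, is itself a reaction energy: that of a formal exchange, the methoxycarbonyl member's reaction run forwards and the methoxymethyl member's run backwards.

The step from electronic energy to free energy changes the reaction energy of the methoxymethyl member by -2.3 kcal/mol and that of the methoxycarbonyl member by -2.7 kcal/mol; with its sign, the difference is +5.3 kcal/mol before and +4.9 kcal/mol after the change, 0.4 kcal/mol apart.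

Within the class (222 counted pairs from 205 reactions), the median sizes are 2.8 kcal/mol for the shift of a reaction energy and 0.3 kcal/mol for the change of a difference; in eight pairs out of ten the change stays at 0.6 kcal/mol or less; a lower member can be named in electronic energy in 181 pairs: in free energy the same member is lower in 171, the other in none, and the call is too close in 10; the pairs counted for the class include this pair.

For a pair of the class that was not counted, take the difference in free energy to be its value in electronic energy: within 0.6 kcal/mol of that value eight times out of ten; the lower member stays the lower in 171 of 181 pairs that can be ranked; for a single reaction energy the median shift is 2.8 kcal/mol: at least twice a difference's 0.3 kcal/mol; agreement between the two settings is counted; the accuracy of the harmonic treatment is a separate matter.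

This pair: a change of 0.4 kcal/mol in the difference, within the 0.6 kcal/mol that covers eight pairs in ten; the methoxymethyl member stays the lower member, in electronic energy and in free energy.

How often such an estimate holds was counted on some computed cases of the class; for further cases it may hold less often.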